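`FC(F)(F)[C:1]([CH:6]=[CH2:2])=[O:4].C1C[CH:3]=[CH:8]O1`

C2-C8 and O4-C3 are the two bonds to make in `FC(F)(F)[C:1]([CH:6]=[CH2:2])=[O:4].C1C[CH:3]=[CH:8]O1>>FC(F)(F)[C:1]1=[CH:6][CH2:2][C@H:8]2OCC[C@H:3]2[O:4]1`. As drawn, from left to right, this step is a hetero-Diels-Alder reaction of a heterodiene with an alkene. The heterodiene is the vinyl ketone `[CH2:2]=[CH:6][C:1](=[O:4])C(F)(F)F`: O4 is double-bonded to C1, C1 is joined by a single bond to C6, and C6 is double-bonded to the methylene end, C2. C1 also carries the trifluoromethyl group. The alkene is the dihydrofuran `[CH:3]1=[CH:8]OCC1`, a five-membered ring with one oxygen and one double bond, C8-C3. C8 is the ring carbon bonded to that oxygen, and C3 is bonded to a ring methylene carbon; each bears one hydrogen. The product side is a single molecule, `FC(F)(F)[C:1]1=[CH:6][CH2:2][C@H:8]2OCC[C@H:3]2[O:4]1`, with two rings sharing C8-C3. C2-C8 forms between the methylene end of the ketone and the oxygen-bearing alkene carbon. O4-C3 forms between the carbonyl oxygen and the other alkene carbon. C8-C3 drops to a single bond. C1-O4 drops to a single bond, and so does C2-C6. C6-C1 rises to a double bond. The new six-membered ring runs O4, C1, C6, C2, C8, C3, and the product is drawn with a defined configuration at C8 and at C3. The energies are electronic, in the gas phase; by reaction energy is meant the difference between the separate, relaxed molecules of the two sides; one set of geometries, optimised at B3LYP-D3(BJ)/def2-SVP, serves both levels. At B3LYP/def2-SVP this step's reaction energy is -25.6 kcal/mol; at B3LYP-D3(BJ)/def2-SVP it is -32.6 kcal/mol; that is a shift of -7.0 kcal/mol. Over 174 counted steps of this class, the same change of level shifts the reaction energy by -6.8 kcal/mol in the median, by -8.8 kcal/mol to -5.6 kcal/mol in eight of ten; this step, one of those counted, lies inside that span. With a further step of this class in hand, take 6.8 kcal/mol off the value at B3LYP/def2-SVP, and the result estimates its reaction energy at B3LYP-D3(BJ)/def2-SVP, usually to within 2.0 kcal/mol, that span's farthest reach from its median; that margin is on the change of level alone. This step by the rule: -25.6 kcal/mol less 6.8 kcal/mol comes to -32.4 kcal/mol; at B3LYP-D3(BJ)/def2-SVP the calculation gives -32.6 kcal/mol, 0.2 kcal/mol away, inside the margin.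

How often such an estimate holds was counted on some computed cases of the class; for further cases it may hold less often.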